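`CC(C)C[C:7]1=[C:2](C(F)(F)F)[N:9](C)[C:4](=[O:3])[C:5]1=O`

Take the bonds N9-C4 and C4-C5 and keep your eye on them as you read this step: `CC(C)C[C:7]1=[C:2](C(F)(F)F)[N:9](C)[C:4](=[O:3])[C:5]1=O>>CC(C)C[C:7](/[C:2](C(F)(F)F)=[N:9]/C)=[C:5]=O.[C-:4]#[O+:3]`. The step drawn here, read from left to right, is a loss of carbon monoxide from a pyrrole-2,3-dione to an imidoylketene.

What do you have on the left? One molecule, built on a ring of five atoms that holds a single nitrogen, N9. C7 and C2 share the double bond of that ring. C4 and C5 are adjacent carbonyl carbons: C4 carries O3, and C5 carries an oxygen without a label. What sits at these atoms? C7 bears an isobutyl group, C2 a trifluoromethyl group and N9 a methyl group.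

What do you have on the right? Two molecules. The small one is carbon monoxide, made of C4 and O3 alone, with a formal negative charge on C4 and a formal positive charge on O3. The other is an open chain, with the ketene end at C5 and the imine end at N9.

Which bonds are gone? N9-C4 breaks and C4-C5 breaks, and these are the two bonds lost from the drawing. Which bonds are new? No two atoms that stand apart on the left are joined on the right, and the new bonding lies within pairs of atoms already bonded. N9-C2 rises to a double bond. C7-C2 drops to a single bond. C5-C7 rises to a double bond. C4-O3 is a double bond on the left and a triple bond on the right.

Throughout this class one molecule becomes two; both reaction energies are differences between the separate, relaxed molecules of the two sides, product side less reactant side; the geometries, the harmonic frequencies and the energies all come from one level, B3LYP-D3(BJ)/def2-SVP in the gas phase; 298.15 K, every species an ideal gas at 1 atm. For this step the calculation gives a reaction energy of 40.4 kcal/mol in electronic energy and of 24.1 kcal/mol in free energy: its correction is -16.3 kcal/mol. The entropy term alone comes to -13.1 kcal/mol: two molecules move and turn freely where one did, and what was vibration is now free motion; beside the entropy term stands -3.2 kcal/mol of zero-point energy and thermal enthalpy. Over all 8,144 computed steps in which one molecule becomes two, whatever their class, none larger than 24 non-hydrogen atoms, -15.1 kcal/mol is the median correction, and from -17.1 kcal/mol to -13.3 kcal/mol lie four in five; where no class is known, take 15.1 kcal/mol off the electronic reaction energy and keep a margin of 2.0 kcal/mol. That margin comes from the steps counted, most of which lose a small molecule, and does not hold for every class: many steps that split a molecule take off about 18 kcal/mol. For the 226 steps counted in this class alone the correction has a median of -16.5 kcal/mol and spans -17.0 kcal/mol to -15.8 kcal/mol in four cases of five; this step lies inside that range. The finer rule puts the reaction energy in free energy of a further step of the class at its electronic reaction energy less 16.5 kcal/mol, margin 0.7 kcal/mol, that range's farthest reach from its median; such a margin covers the correction alone and says nothing of how accurate either reaction energy is. For this step the count of molecules alone leads to 25.3 kcal/mol, the calculation to 24.1 kcal/mol: a gap of 1.2 kcal/mol, inside the count's margin of 2.0 kcal/mol. With the class known, 40.4 kcal/mol less 16.5 kcal/mol comes to 23.9 kcal/mol, which leaves 0.2 kcal/mol to the computed 24.1 kcal/mol, inside the class's margin of 0.7 kcal/mol; the nearer estimate is the class's. B3LYP-D3(BJ)/def2-SVP puts this step's electronic reaction energy too high: on the same geometries ωB97M-V/def2-TZVP gives +30.3 kcal/mol.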